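A: The forecaster could see the structures, the bonds that change, the level and the medium, and it saw no number of the calculation. The step as drawn was this: `C/[C:4]([CH3:7])=[C:3](C)/[CH:9]=[N:1]/c1cccnc1>>C[C:4](=[CH2:7])/[C:3](C)=[CH:9]\[NH:1]c1cccnc1`.

B: What can anyone read off that drawing?

A: H7 is bonded to C7, a methyl carbon attached to C4. C4 is double bonded to C3, C3 carries C9, and C9 is double bonded to N1, which bears the pyridine ring. H7-C7 breaks and H7-N1 forms. On the drawn chain, C7-C4 rises to a double bond and C4-C3 drops to a single bond. Further along, C3-C9 rises to a double bond and C9-N1 drops to a single bond.

A: The step drawn here, read from left to right, is a [1,5] sigmatropic shift of hydrogen from a methyl group, cis to the imine carbon and facing the lone pair of nitrogen, to the nitrogen of a 1-azadiene, giving a dienamine.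

B: From the structures alone, what should help the step?

A: The forecaster reasoned that the nitrogen end would take up hydrogen more readily than a carbon end. It argued that the lone pair and the polar imine bond should ease the bridged arrangement.

B: And what should stand against it?

A: The forecaster expected a cost from bending the hydrogen-bridged ring. It expected a further cost from breaking H7-C7, which it mistook for an unactivated methyl bond, though the bond is allylic. The forecaster concluded that these costs would outweigh the help, and it guessed one figure for the barrier.

B: What about the look of the transition state?

A: The forecaster reasoned that the pyridyl group should stabilise the product somewhat through the nitrogen lone pair. It concluded that this would keep the transition state near the middle of the path. The forecaster expected H7-C7 and H7-N1 both to be close to half-transferred, and it guessed a length for each.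

B: Then on to the calculation. How high is the climb?

A: The level is ωB97M-V/def2-TZVP//B3LYP-D3(BJ)/def2-SVP in the gas phase, the energies are given in free energy (low modes after Grimme, 1 M) and a barrier is counted from the minimum at the reactant end of the path, unless something else is named. The step carries a 26.7 kcal/mol barrier above the minimum at the reactant end of the path, in free energy (low modes after Grimme, 1 M) at ωB97M-V/def2-TZVP//B3LYP-D3(BJ)/def2-SVP in the gas phase. The blind forecast of 33.0 kcal/mol for the barrier in free energy (low modes after Grimme, 1 M) above the minimum at the reactant end of the path at ωB97M-V/def2-TZVP//B3LYP-D3(BJ)/def2-SVP in the gas phase was 6.3 kcal/mol too high.

B: And the two ends of the path?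

A: For those the calculation has a reaction energy of 3.2 kcal/mol between the minima at the two ends of the path, in free energy (low modes after Grimme, 1 M) at ωB97M-V/def2-TZVP//B3LYP-D3(BJ)/def2-SVP in the gas phase.

B: What marks the saddle point?

A: The optimised structure has a single imaginary frequency of 1814i cm-1. On the breaking side, the path runs from an H7-C7 distance of 1.10 Å at the reactant end of the path to an H7-C7 distance of 1.39 Å at the transition state. The forecast of 1.38 Å for H7-C7 was 0.01 Å too short, which counts as a hit.

B: And the forming side?

A: There the computed path has an H7-N1 distance of 1.02 Å at the product end of the path and an H7-N1 distance of 1.33 Å at the transition state. The forecast of 1.32 Å for H7-N1 was 0.01 Å too short, which counts as a hit.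

B: What does the moving hydrogen carry along the way?

A: Bond orders are Wiberg bond orders in the IAO basis and charges are IAO charges, at B3LYP-D3(BJ)/def2-SVP. H7 has a charge of 0.15 e on H7 at the reactant end of the path and a charge of 0.21 e on H7 at the transition state. Its old partner C7 has a charge of -0.39 e on C7 at the reactant end of the path and a charge of -0.45 e on C7 at the transition state. Its new partner N1 has a charge of -0.28 e on N1 at the reactant end of the path and a charge of -0.25 e on N1 at the transition state.

B: How far have the bonds come at the saddle point?

A: H7-C7 has made 53% of its change in bond order, and H7-N1 has made 49% of its change in bond order. The computed structure has a bond order of 0.45 for H7-C7 and a bond order of 0.43 for H7-N1.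

B: And the chain between the two ends?

A: Its carbon bonds show a bond order of 1.34 for C7-C4 and a bond order of 1.36 for C3-C9. The remaining two show a bond order of 1.38 for C4-C3 and a bond order of 1.46 for C9-N1.

B: Where does that leave the transfer as a whole?

A: The two forming and breaking bonds have made 51% of their change in bond order on average. The calculation adds a synchronicity of 0.96 at the transition state. H7-C7 and H7-N1 are about equally far along at the transition state. The blind forecast that the transition state would be central holds: this is a central transition state.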